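A: Begin with the drawn structures: `O[C@H]1C[C@@H](O[C@H:6]1CO)n1ccc(n(C(C)=O)c1=O)=O.O=C1[N:5]([O:7])C(c2c1cccc2)=O>>[C@H]1(O[C:6](CO)[C@H](C1)O)n1c(n(c(cc1)=O)C(C)=O)=O.c1c2c(ccc1)C(=O)[N:5]([OH:7])C2=O`. The drawing shows a hydrogen atom transfer to the phthalimide N-oxyl radical.

B: What surrounds the hydrogen that moves?

A: H6 is bonded to C6, a ring carbon that also carries the hydroxymethyl group and the ring oxygen. The next ring carbon bears a hydroxyl group. The imide ring of the phthalimide oxyl has five members and two carbonyl groups. O7 is bonded to its nitrogen, N5. Between the two sides, C6-H6 breaks and H6-O7 forms.

B: What did the forecast make of that?

A: The forecaster saw the structures, the changing bonds, the method and the questions, and no number. It reasoned that C6 would give a carbon radical stabilised by an oxygen lone pair and by its two carbon substituents. The forecaster thought the neighbouring hydroxyl and hydroxymethyl groups would slightly disfavour attack by an electrophilic oxyl radical.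

B: Did the acylated uracil ring count for anything?

A: The forecaster judged that ring electron-poor. It reasoned that the ring would weaken the donor ability of the ring oxygen.

B: And the barrier?

A: The forecaster pictured the partners held by contacts from the sugar hydroxyl groups to the imide carbonyls or the oxyl oxygen. It argued that those contacts would partly have to be retained or reorganised. The forecaster judged the barrier on that ground.

B: What shape of transition state went with that?

A: The forecaster thought the oxygen-hydrogen bond formed would be a little weaker than the carbon-hydrogen bond broken. It inferred a slightly late transition state. The forecaster expected H6 past the midpoint, with the C6-H6 bond well stretched and the H6-O7 bond fairly short.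

B: Now the calculation.

A: The zero is the complex of the two partners, in gas-phase electronic energy. Both energies and geometries were computed with OrbMol v2 (a neural network potential). The potential was fitted to ωB97M-V with def2-TZVPD. A small network taught on like steps at the potential's target DFT level adjusted the electronic energies and left the geometries unchanged.

B: How high is the step?

A: The computation gives a barrier that comes to 18.4 kcal/mol. The blind forecast of 14.0 kcal/mol for the barrier was 4.4 kcal/mol too low. One conformer and arrangement of the partners was followed, and a lower one may exist.

B: And the two sides compared?

A: The step carries a reaction energy of 8.3 kcal/mol, between the two end minima, the products lying together as one complex.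

B: What happens on the oxyl side?

A: The optimised structures show an N5-O7 distance of 1.25 Å at the start of the path, an N5-O7 distance of 1.33 Å at the transition state and an N5-O7 distance of 1.36 Å at the end of the path.

B: And the bond that breaks?

A: On the carbon side, the computed geometries have C6-H6 of length 1.10 Å at the reactant end of the path and a C6-H6 distance of 1.30 Å at the transition state. The forecast of 1.31 Å for C6-H6 was 0.01 Å too long.

B: The bond that forms?

A: On the oxygen side, the structures give an H6-O7 separation of 0.98 Å at the end of the path and an H6-O7 distance of 1.26 Å in the transition state. The forecast of 1.19 Å for H6-O7 was 0.07 Å too short. Zero-point energy is not part of the electronic energies, and a hydrogen moves in this step.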